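`C[C:7]#[C:3]C.Fc1c(F)c(F)c([S:4][OH:2])c(F)c1F>>C/[CH:7]=[C:3](\C)[S@:4](c1c(F)c(F)c(F)c(F)c1F)=[O:2]`

`C[C:7]#[C:3]C.CC(C)(C)[S:4][OH:2]>>CC(C)(C)[S@:4](/[C:3](C)=[CH:7]/C)=[O:2]`

As drawn, from left to right, either reaction is a syn addition of a sulfenic acid to an alkyne over five centres, giving the vinyl sulfoxide.

The alkyne is the same molecule in the pentafluorophenyl member and the tert-butyl member: a chain of four carbons whose two inner atoms, C3 and C7, are joined by the triple bond, each of them carrying one methyl group. The reacting atoms of the other partner are also the same: in each sulfenic acid, the sulfur S4 is bound to the hydroxyl oxygen O2, which in turn is bound to the hydrogen H2. Two bonds form, C7-H2 and C3-S4, and one breaks, O2-H2. C7-C3, triple in the alkyne, is drawn as a double bond in the product, and the link between S4 and O2, drawn single in the acid, is drawn double there.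

One group differs between the two members: the substituent on S4. In the pentafluorophenyl member, S4 bears a six-membered aromatic carbon ring through one ring carbon, with fluorine on each of the other five. In the tert-butyl member, S4 bears a saturated carbon that carries three methyl groups. Either group is attached directly to S4, an atom that gains a bond in the reaction. In the vinyl sulfoxide products, S4 carries that group, O2 and C3; C3 also holds one methyl group, and C7 holds one methyl group and the former H2.

Two barriers that lie 1.0 kcal/mol or less apart count as too close to call; the barriers are given in electronic energy, in the gas phase; the energies at both levels rest on the geometries optimised at B3LYP-D3(BJ)/def2-SVP; the zero of both barriers is the separated molecules.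

At B3LYP-D3(BJ)/def2-SVP the barrier is 12.9 kcal/mol for the pentafluorophenyl member and 11.3 kcal/mol for the tert-butyl member; the tert-butyl member's is the lower by 1.6 kcal/mol.

The barriers at B3LYP-D3(BJ)/def2-TZVP are 14.4 kcal/mol for the pentafluorophenyl member and 13.1 kcal/mol for the tert-butyl member: the two lie 1.3 kcal/mol apart, and the tert-butyl member has the lower barrier.

The pentafluorophenyl member's barrier moves by +1.5 kcal/mol from B3LYP-D3(BJ)/def2-SVP to B3LYP-D3(BJ)/def2-TZVP, the tert-butyl member's by +1.8 kcal/mol; the tert-butyl member's barrier less the pentafluorophenyl member's makes a gap of -1.6 kcal/mol before the change and of -1.3 kcal/mol after, a move of 0.3 kcal/mol.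

Across 212 counted pairs of 169 reactions in this class, barriers move by 1.8 kcal/mol in the median, gaps by 0.3 kcal/mol, each taken without its sign; in eight of ten pairs the gap moves by 0.6 kcal/mol at most; counted over the 99 pairs whose gap is called at B3LYP-D3(BJ)/def2-SVP: the same order at B3LYP-D3(BJ)/def2-TZVP in 86, the other order in none, too close to call in 13; this pair is among those counted.

Turning to a further pair of the class, what the gap is at B3LYP-D3(BJ)/def2-SVP serves as the estimate at B3LYP-D3(BJ)/def2-TZVP, and eight of ten stay within 0.6 kcal/mol of that; against a gap's 0.3 kcal/mol, a barrier's own median move is 1.8 kcal/mol: twice as much or more; the 0.6 kcal/mol comes from the spread of the gaps' moves and says nothing of the error of either level.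

Here the gap moves by 0.3 kcal/mol, which is within the allowance of 0.6 kcal/mol; the tert-butyl member has the lower barrier at B3LYP-D3(BJ)/def2-SVP and at B3LYP-D3(BJ)/def2-TZVP alike: the order holds.

How often such an estimate holds was counted on some computed cases of the class; for further cases it may hold less often.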